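What does it cost to close these two molecules into a single five-membered ring?

I start from the drawing: `N#CC[C:3](CC#N)=[S+:6][O-:1].FC(F)(F)OC[C:7]#[CH:8]>>N#CC[C:3]1(CC#N)[S:6][O:1][CH:8]=[C:7]1COC(F)(F)F`.

As drawn, from left to right, this step is a 1,3-dipolar cycloaddition of a sulfine (a thiocarbonyl oxide) to an alkyne.

Partner A is `N#CC[C:3](CC#N)=[S+:6][O-:1]`, which bears O1, C3 and S6, and partner B is `[CH:8]#[C:7]COC(F)(F)F`, which bears C7 and C8.

I read off the bonds. Two bonds form: C3-C7 and O1-C8. C3-S6 drops to a single bond. C7-C8 is drawn triple and ends up double. The formal plus on S6 and the formal minus on O1 are gone in the product. The ring runs C3, S6, O1, C8, C7.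

Now the groups. C3 carries two methylene arms, each ending in a cyano group. C7 carries a methylene linked through oxygen to a trifluoromethyl group. C8 carries only its hydrogen.

Three questions stay open. How far has each new bond come at the saddle point? Which partner gives electrons? What does bending each partner into shape cost?

I go to the saddle point. It has a single imaginary frequency of 448i cm-1, and the reacting atoms form a ring of five atoms. The optimised structure has 2.30 Å for C3-C7 and 2.11 Å for O1-C8 at the transition state. The other end of the path has C3-C7 at 1.52 Å at the product end of the path and O1-C8 at 1.34 Å.

I need bond orders next. By bond order is meant the Wiberg bond order in the IAO basis, by charge the IAO charge, at B3LYP-D3(BJ)/def2-SVP. The bond order of C3-C7 at the transition state, 0.31, and that of O1-C8, 0.32, are about the same. The two forming bonds have made 30% of their change in bond order on average at the transition state.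

What of the bonds already in place? The same point has a bond order of 1.32 for C3-S6, a bond order of 2.47 for C7-C8 and a bond order of 1.16 for S6-O1.

So where does the saddle point lie? The transition state is early. And the path as a whole? The path runs in one stage.

On to the electrons, and with them to energies. The level is ωB97M-V/def2-TZVP//B3LYP-D3(BJ)/def2-SVP in the gas phase, the energies are given in electronic energy and a barrier is counted from the separated molecules, unless something else is named. The gap from the HOMO of partner B to the LUMO of partner A at B3LYP-D3(BJ)/def2-SVP, 5.0 eV, is smaller than the gap from the HOMO of partner A to the LUMO of partner B at B3LYP-D3(BJ)/def2-SVP, 7.6 eV. Partner B has given up 0.04 e of charge at the transition state, and partner A has taken up 0.04 e of charge at the transition state. That settles my second question.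

Now the bending. The electronic distortion energy of partner A at B3LYP-D3(BJ)/def2-SVP in the gas phase, 17.2 kcal/mol, is larger than that of partner B, 11.1 kcal/mol. The bent partners then meet with an electronic interaction energy of -18.9 kcal/mol between the two distorted partners at the transition state at B3LYP-D3(BJ)/def2-SVP in the gas phase. The 17.2 kcal/mol of electronic energy to distort partner A, the 11.1 kcal/mol of electronic energy to distort partner B and the electronic interaction energy of -18.9 kcal/mol between them add up to the barrier of 9.4 kcal/mol in electronic energy above the separated molecules at B3LYP-D3(BJ)/def2-SVP in the gas phase.

I still want the height of the climb at the home level. The calculation gives a barrier of 21.3 kcal/mol at ωB97M-V/def2-TZVP//B3LYP-D3(BJ)/def2-SVP in the gas phase, in electronic energy, above the separated molecules.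

Where does the step end? It ends at a reaction energy of -56.4 kcal/mol at ωB97M-V/def2-TZVP//B3LYP-D3(BJ)/def2-SVP in the gas phase, in electronic energy, between the separate, relaxed molecules of the two sides.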